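The 4-methoxyphenyl member is drawn as `COc1ccc([C:10]2=[CH:8][C@@H:6]3[O:4][C:5](=O)[C@@:2]2(F)[CH:7]=[CH:1]3)cc1>>O=[C:5]=[O:4].COc1ccc(-[c:10]2[c:2](F)[cH:7][cH:1][cH:6][cH:8]2)cc1`, and the 4-nitrophenyl member as `O=[N+]([O-])c1ccc([C:10]2=[CH:8][C@H:6]3[O:4][C:5](=O)[C@:2]2(F)[CH:7]=[CH:1]3)cc1>>O=[C:5]=[O:4].O=[N+]([O-])c1ccc(-[c:10]2[c:2](F)[cH:7][cH:1][cH:6][cH:8]2)cc1`. The two reactions shown share their class: either one, taken from left to right as drawn, is a retro-Diels-Alder loss of carbon dioxide from the bicyclic adduct of a 2-pyrone and an alkyne.

Both members have one molecule on the left-hand side and two on the right-hand side, with the same labelled atoms taking part in each. The left-hand molecule is a bicycle with two bridgeheads, C2, which carries fluorine, and C6; three two-atom bridges join them: the ester unit C5-O4, the alkene C7-C1 and the alkene C10-C8. On the right-hand side stand carbon dioxide, made of C5, O4 and the carbonyl oxygen on C5, and a biaryl whose fluorinated benzene ring consists of C2, C7, C1, C6, C8 and C10. Two bonds are gone: C2-C5 and C6-O4. No atoms that are apart on the left-hand side are bonded on the right-hand side. O4-C5 rises to a double bond. C2-C7, C2-C10, C1-C6 and C6-C8 gain double-bond character, and C7-C1 and C10-C8, drawn double on the left-hand side, are bonds of the benzene ring on the right-hand side. The one group that is changed is the para substituent on the aryl ring attached to C10: methoxy in the 4-methoxyphenyl member, nitro in the 4-nitrophenyl member. On the left-hand side C10 is an alkene carbon next to bridgehead C2, whose bond to C5 breaks; on the right-hand side C10 is a ring carbon next to the fluorinated C2. The aryl ring stands on C10, an atom whose bonds change, and its para substituent sits further off.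

Lower means more negative or less positive, and a lower member is named only where the two differ by more than 1.0 kcal/mol; what is compared throughout is the electronic reaction energy at B3LYP-D3(BJ)/def2-SVP; either member's reaction energy is a difference between the separate, relaxed molecules of the two sides: right-hand side less left-hand side; reactants and products keep their gas-phase structures, and the solvent model is applied to these in a single-point calculation. In the gas phase, -50.0 kcal/mol is computed as the reaction energy of the 4-methoxyphenyl member, -51.2 kcal/mol as that of the 4-nitrophenyl member; the difference comes to 1.2 kcal/mol, and the lower value belongs to the 4-nitrophenyl member. The 4-methoxyphenyl member's reaction energy in a conductor-like polarizable continuum model of toluene amounts to -48.4 kcal/mol, the 4-nitrophenyl member's to -49.4 kcal/mol; neither is named as the lower, since 1.0 kcal/mol is too close to call. On paper, the 4-nitrophenyl member's reaction forwards and the 4-methoxyphenyl member's backwards add up to an exchange, whose energy is the 4-nitrophenyl member's reaction energy less the 4-methoxyphenyl member's. From the gas phase to the conductor-like model of toluene, +1.6 kcal/mol is the shift of the 4-methoxyphenyl member's reaction energy and +1.8 kcal/mol that of the 4-nitrophenyl member's; the difference between the two changes by 0.2 kcal/mol, from -1.2 kcal/mol to -1.0 kcal/mol. In this class, where 326 pairs of 245 reactions are counted, the median sizes are 1.6 kcal/mol for the shift of a reaction energy and 0.1 kcal/mol for the change of a difference; in eight pairs out of ten the change stays at 0.3 kcal/mol or less; a lower member can be named in the gas phase in 247 pairs: in the conductor-like model of toluene the same member is lower in 239, the other in none, and the call is too close in 8; this pair was itself counted. Looking ahead to the next pair of this class, the difference in the conductor-like model of toluene can be put equal to the one in the gas phase, a rule that is off by 0.3 kcal/mol or less eight times out of ten; the ranking is kept in 239 of 247 ranked pairs; single reaction energies are shifted at least twice as much, 1.6 kcal/mol against 0.1 kcal/mol in the median; the counts compare one setting with the other and give no verdict on the continuum model. Held against that rule, this pair's difference changes by 0.2 kcal/mol, within the rule's 0.3 kcal/mol; the 4-nitrophenyl member lies lower in the gas phase, while in the conductor-like model of toluene no lower member can be named.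

How often such an estimate holds was counted on some computed cases of the class; for further cases it may hold less often.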